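Let us start with the ring of five reacting atoms at the saddle point of `CC(C)/[CH:4]=[S+:9]/[O-:5].FC(F)[C:3]#[CH:6]>>CC(C)[C@H:4]1[S:9][O:5][CH:6]=[C:3]1C(F)F`. Going round it, we meet C4, S9, O5, C6 and C3.

As drawn, from left to right, this step is a 1,3-dipolar cycloaddition of a sulfine (a thiocarbonyl oxide) to an alkyne.

Look at the left side of the board. C4 carries the isopropyl group and one hydrogen and is double-bonded to S9, which holds the formal positive charge, while O5 holds the formal negative charge. In the alkyne, C3 bears the difluoromethyl group and C6 bears a hydrogen. Reading across to the product, two bonds form: C4-C3 is one new bond and O5-C6 is the other. C4-S9 drops to a single bond, and the triple bond C3-C6 ends as the double bond of the product ring.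

The saddle point and the minima on both sides were optimised at B3LYP-D3(BJ)/def2-SVP, and every other level is a single point on those geometries. How high is the barrier at that level? How far does the number move at each of the others? And what does the reaction energy come to?

One line goes at the top of the board: energies are given in electronic energy at B3LYP-D3(BJ)/def2-SVP in the gas phase, unless something else is named, and a barrier is counted from the separated molecules.

We take the other levels one functional after another, one basis set after another, and we write the shifts down ahead of the barriers. First on our list, set against B3LYP-D3(BJ)/def2-SVP, PBE0-D3(BJ)/def2-SVP//B3LYP-D3(BJ)/def2-SVP moves the barrier, counted from the separated molecules, by 0.4 kcal/mol, which counts as about the same, both in electronic energy in the gas phase. Second, set against B3LYP-D3(BJ)/def2-SVP, ωB97X-D/def2-SVP//B3LYP-D3(BJ)/def2-SVP raises the barrier, counted from the separated molecules, by 4.9 kcal/mol, both in electronic energy in the gas phase. Third on the board, set against B3LYP-D3(BJ)/def2-SVP, ωB97X-D/def2-TZVP//B3LYP-D3(BJ)/def2-SVP raises the barrier, counted from the separated molecules, by 14.0 kcal/mol, both in electronic energy in the gas phase. Last of the four, set against B3LYP-D3(BJ)/def2-SVP, M06-2X/def2-TZVP//B3LYP-D3(BJ)/def2-SVP raises the barrier, counted from the separated molecules, by 11.4 kcal/mol, both in electronic energy in the gas phase.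

Now we write up the barriers themselves, beginning with the level of the geometry. For this saddle point we have a 7.4 kcal/mol barrier in electronic energy above the separated molecules at B3LYP-D3(BJ)/def2-SVP in the gas phase. The first single point brings a 7.1 kcal/mol barrier in electronic energy above the separated molecules at PBE0-D3(BJ)/def2-SVP//B3LYP-D3(BJ)/def2-SVP in the gas phase. Next on the board goes a 12.3 kcal/mol barrier in electronic energy above the separated molecules at ωB97X-D/def2-SVP//B3LYP-D3(BJ)/def2-SVP in the gas phase. The third entry is a 21.4 kcal/mol barrier in electronic energy above the separated molecules at ωB97X-D/def2-TZVP//B3LYP-D3(BJ)/def2-SVP in the gas phase. We close the column with an 18.8 kcal/mol barrier in electronic energy above the separated molecules at M06-2X/def2-TZVP//B3LYP-D3(BJ)/def2-SVP in the gas phase.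

That leaves the other end of the path, the product with its ring closed, and we keep the same order of levels. We begin with a reaction energy of -73.8 kcal/mol in electronic energy between the separate, relaxed molecules of the two sides at B3LYP-D3(BJ)/def2-SVP in the gas phase. Beneath it we write a reaction energy of -81.0 kcal/mol in electronic energy between the separate, relaxed molecules of the two sides at PBE0-D3(BJ)/def2-SVP//B3LYP-D3(BJ)/def2-SVP in the gas phase. The next line carries a reaction energy of -77.7 kcal/mol in electronic energy between the separate, relaxed molecules of the two sides at ωB97X-D/def2-SVP//B3LYP-D3(BJ)/def2-SVP in the gas phase. Then comes a reaction energy of -57.1 kcal/mol in electronic energy between the separate, relaxed molecules of the two sides at ωB97X-D/def2-TZVP//B3LYP-D3(BJ)/def2-SVP in the gas phase. The final line holds a reaction energy of -59.4 kcal/mol in electronic energy between the separate, relaxed molecules of the two sides at M06-2X/def2-TZVP//B3LYP-D3(BJ)/def2-SVP in the gas phase.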